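What happens between these two molecules, and how high is the barrier of this step?

Let us begin with the groups that sit on and next to the reacting atoms, in the reaction as drawn: `N[CH2:4][CH2:9][OH:10].CC(O)[C:2](=[O:3])[NH2:8]>>[O:10]=[CH2:9].CC(O)[C:2]([OH:3])([NH2:8])[CH2:4]N`.

The steps classed with this one are steps that start from two molecules, taken from a public data set and computed anew; they share one pattern of bonds with it: a carbon-carbon bond forms, a hydrogen-oxygen bond forms, a carbon-carbon bond breaks, a hydrogen-oxygen bond breaks, a carbon-oxygen single bond becomes a double bond and a carbon-oxygen double bond becomes a single bond.

The sorting looks at the changing bonds and at which of them share an atom, at nothing beyond in the molecules; the members hold up to 10 non-hydrogen atoms.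

One molecule, `N[CH2:4][CH2:9][OH:10]`, is a chain of two carbons with a heteroatom at each end. C4 bears an amino group and two hydrogens. C9 is bonded to C4, bears two hydrogens of its own and carries the hydroxyl oxygen O10, and H10 is the hydrogen on O10.

The other molecule, `CC(O)[C:2]([NH2:8])=[O:3]`, is an amide. Its carbonyl carbon C2 bears the double-bonded oxygen O3 and the amide nitrogen N8. The third neighbour of C2 is a carbon that carries a hydroxyl group and a methyl group. O3 bears no hydrogen in this drawing. Both molecules are neutral, with no formal charge on any atom.

Now the bonds. C9-C4 breaks, which cuts the chain between its two carbons. C2-C4 forms, and the carbon with the amino group is then attached to the amide carbon. C2-O3 drops to a single bond. O10-H10 breaks and O3-H10 forms, which moves the hydrogen from one oxygen to the other. C9-O10 rises to a double bond. At the saddle point six of the seven named atoms form a ring, and N8 lies outside it.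

The products are formaldehyde, `C=O`, and `CC(O)[C:2]([NH2:8])([OH:3])[CH2:4]N`, whose new bonds give C2 a hydroxyl group on O3 and the carbon C4 as neighbours, next to N8 and the carbon with the hydroxyl and methyl groups.

In this class two molecules meet at the saddle point; its barriers here are measured from the separated molecules, at B3LYP-D3(BJ)/def2-SVP, on that level's own geometries and harmonic frequencies, each gas ideal at 1 atm, 298.15 K.

A Gibbs free energy of activation adds to the electronic barrier the changes in zero-point energy, thermal enthalpy and, times minus the temperature, entropy.

A correction of +10.7 kcal/mol leads from this step's barrier of 69.0 kcal/mol in electronic energy to 79.7 kcal/mol in free energy.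

+12.7 kcal/mol is the entropy term by itself: where two molecules moved and turned freely, one unit does so at the saddle point, and the rest has become vibration.

109 steps counted for the class: a median correction of +10.8 kcal/mol, four in five between +9.4 kcal/mol and +12.7 kcal/mol; this step's correction lies inside that range.

With only the electronic barrier of a further step in hand: add 10.8 kcal/mol, keep 1.9 kcal/mol as margin; at least four of five counted steps lay inside.

69.0 kcal/mol plus 10.8 kcal/mol makes 79.8 kcal/mol; computed: 79.7 kcal/mol; the gap, 0.1 kcal/mol, lies inside the margin. With the geometries unchanged, a better level, ωB97M-V/def2-TZVP, gives this step an electronic barrier of 80.5 kcal/mol.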